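Let us begin with what the forecaster could see: the structures, the bonds that change, the level, the medium and the question asked. It saw no number of the calculation.

We put the step on the board: `[CH2:8]=[CH:3][CH2:2][O:9]/[C:4](c1c(oc(C)cc1O)=O)=[CH:5]/CC1CCCCC1>>c1c(oc(=O)c(c1O)[C:4](=[O:9])[C@@H:5](CC1CCCCC1)[CH2:8][CH:3]=[CH2:2])C`. This is the Claisen rearrangement of an allyl enol ether.

Let us read the drawing. In the reactant, O9 links C4 to the allyl group through C2, C4 is double-bonded to C5, and C3 is double-bonded to C8. C4 also carries the ring with its hydroxy group, while C5 carries the cyclohexylmethyl chain. C8-C5 forms and C2-O9 breaks. O9-C4 becomes a double bond and C4-C5 turns into a single bond. C3-C2 rises to a double bond and C8-C3 falls to a single bond.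

Now we retell the forecast. The forecaster reasoned from the barrier of the unsubstituted parent ether. It expected the conjugated, electron-poor ring at C4 to weaken the carbon-oxygen bond and to lower that barrier. A weak contact from the ring hydroxy group to O9 should favour a polarised transition state, though the same contact might stabilise the reactant too. The alkyl chain on C5 should add a small cost at the forming bond and should slightly enrich C5. From these effects it guessed one figure for the barrier.

The forecaster pictured a dissociative transition state with only weak bonding at the new site. It expected C2-O9 to stretch somewhat beyond the parent's value because of the acceptor substituent. It expected C8-C5 to remain long since the substituted C5 should approach late.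

Now we turn to the calculation. The neural network potential OrbMol v2 yielded both energies and geometries. The scale is gas-phase electronic energy, from the starting minimum.

For the step as a whole we write down a reaction energy of -26.6 kcal/mol between the minima at either end. The climb comes out as a barrier of 25.2 kcal/mol. The blind forecast of 25.0 kcal/mol for the barrier was 0.2 kcal/mol too low. One initial conformer stands behind the barrier.

Next we look at the saddle point itself. GFN2-xTB yielded the bond orders, of Wiberg's kind. On the enol side we read C4-C5 with a bond order of 1.44 in the transition state, beside O9-C4 with a bond order of 1.30. On the allyl side we read C3-C2 with a bond order of 1.39, beside C8-C3 with a bond order of 1.54.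

For the new bond we note C8-C5 at 1.54 Å at the end of the path. The board now carries C8-C5 with a bond order of 0.31 in the transition state and C8-C5 measuring 2.26 Å in the transition structure. The guess of 2.35 Å for C8-C5 turned out 0.09 Å too long.

Turning to the bond at O9, we note C2-O9 measuring 1.44 Å at the path's reactant end. Beside it we write C2-O9 with a bond order of 0.42 at the transition state and C2-O9 measuring 1.93 Å at the transition state. The guess of 2.05 Å for C2-O9 proved 0.12 Å too long. The potential imitates ωB97M-V with def2-TZVPD. To match DFT on like steps, the energy of the saddle point was lowered by three tenths of a kcal/mol. A hydrogen bond that is not drawn joins a hydroxyl hydrogen to O9 at all three points.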